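The question is how high the barrier of this step stands, and what margin to keep on a further step of its class. The ring in which the bonds change holds five reacting atoms at the saddle point, and those atoms stand in this reaction: `CC(C)/[CH:2]=[S+:8]/[O-:3].C[C:9](C(F)(F)F)=[CH2:1]>>CC(C)[C@@H:2]1[S:8][O:3][C@@:9](C)(C(F)(F)F)[CH2:1]1`. As drawn, from left to right, this step is a 1,3-dipolar cycloaddition of a sulfine (a thiocarbonyl oxide) to an alkene. This sulfine has two forms, and this step starts from the one with the larger group on carbon across from the oxygen; its barrier and reaction energy count from that form alone. The transition state has the endo shape, with methyl as the reference group. In the sulfine, C2 carries one hydrogen and an isopropyl group and is double-bonded to S8. S8 bears a formal positive charge, and O3, singly bonded to S8, bears a formal negative charge. In the alkene, C1 is a methylene end, double-bonded to C9, and C9 carries a methyl group and a trifluoromethyl group. Two bonds form: C2-C1 forms between the carbon of the sulfine and the methylene end, and O3-C9 forms between the oxygen and the alkene carbon that carries both groups. C2-S8 drops to a single bond, and C1-C9 drops to a single bond. What is new in the product is a neutral five-membered ring, in which the methylene C1 links C2 to C9; C2 and C9 are drawn as stereocentres. The two barriers told here count from the separated molecules; in this class two molecules meet at the saddle point; all at B3LYP-D3(BJ)/def2-SVP, geometries and harmonic frequencies too, as ideal gases at 298.15 K and 1 atm each. Three terms lead from the electronic barrier to the free energy of activation: zero-point energy, thermal enthalpy, and minus the temperature times the entropy, each as a change. This step has an electronic barrier of 6.9 kcal/mol; in free energy it stands at 21.4 kcal/mol: a correction of +14.5 kcal/mol. The entropy term alone comes to +13.9 kcal/mol: at the saddle point two molecules move as one unit, and free motion has turned into vibration. Over 491 counted steps of the class: a median correction of +14.9 kcal/mol, +14.0 kcal/mol to +15.8 kcal/mol for four in five; this step's correction lies inside that range. To estimate a further step of this class, add 14.9 kcal/mol to its electronic barrier and expect to be within 0.9 kcal/mol, as for at least four in five counted steps. Applied here the rule yields 21.8 kcal/mol, the calculation 21.4 kcal/mol; that leaves 0.4 kcal/mol, which is inside the margin. Oxidised sulfur needs a larger basis than def2-SVP. On the same geometries the more reliable ωB97M-V/def2-TZVP gives this step an electronic barrier of 18.1 kcal/mol.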